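Start with the groups on the reacting atoms, and read them off this step: `CC[N+:8](=[CH2:5])[O-:9].CCS(=O)(=O)[C:3]#[N:6]>>CCS(=O)(=O)[C:3]1=[N:6][CH2:5][N:8](CC)[O:9]1`. The step drawn here, read from left to right, is a 1,3-dipolar cycloaddition of a nitrone to a cyano group.

You have two molecules on the left. What sits at the reacting atoms of the nitrone? C5 is a bare methylene end, an ethyl group stands on N8, and the formal charges are plus on N8 and minus on O9. And the other molecule? There an ethylsulfonyl group stands on C3, the carbon of the cyano group, and N6 is the nitrogen at the far end of its triple bond.

On the right you have one molecule, and it is neutral in every atom: the formal charges on N8 and O9 are gone. Which bonds are new? Two bonds form. C5-N6 joins the methylene carbon to the cyano nitrogen, and O9-C3 joins the nitrone oxygen to the cyano carbon. What is lost? No pair of atoms comes apart. C5-N8 drops to a single bond, and N6-C3, triple on the left, is a double bond on the right. Look at the product and count its ring: you find five atoms, namely C3, N6, C5, N8 and O9.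

Geometries, harmonic frequencies and energies are all computed at B3LYP-D3(BJ)/def2-SVP in the gas phase; for both reaction energies the reactant side's energy is taken off the product side's: a difference between the separate, relaxed molecules of the two sides; throughout this class two molecules become one; ideal gases, 1 atm for each species, 298.15 K: so the free energies are defined; the entropy term is the step's change of entropy times minus the temperature, and entropy that is lost gives that term a plus sign. A correction of +17.5 kcal/mol leads from this step's reaction energy of -34.8 kcal/mol in electronic energy to -17.3 kcal/mol in free energy. Two molecules end as one, so free motion has turned into vibration: the entropy term alone comes to +14.7 kcal/mol; the remaining +2.8 kcal/mol of the correction comes from zero-point energy and thermal enthalpy. Over 30,148 computed steps of every class in which two molecules become one (up to 28 non-hydrogen atoms), the median of the corrections is +18.1 kcal/mol and four in five fall between +16.0 kcal/mol and +19.8 kcal/mol; where no class is known, the rule by the count of molecules serves: add 18.1 kcal/mol to the electronic reaction energy and keep a margin of 2.1 kcal/mol. The margin is too narrow for some kinds of joining, though, whose correction is only about 15 kcal/mol. Taken by itself, this class has 69 counted steps with a median correction of +16.5 kcal/mol, and +15.8 kcal/mol to +17.2 kcal/mol holds four in five; this step's own correction lies over that range. On a further step of the class the estimate of the reaction energy in free energy is its electronic reaction energy plus 16.5 kcal/mol, with a margin of 0.7 kcal/mol, and at least four in five of the counted corrections lie that near the median; what the margin covers is the correction's spread, not the error of a reaction energy. Here the rule by the count of molecules yields -16.7 kcal/mol and the calculation -17.3 kcal/mol: a gap of 0.6 kcal/mol, inside that rule's margin of 2.1 kcal/mol. With the class known, -34.8 kcal/mol plus 16.5 kcal/mol comes to -18.3 kcal/mol, which leaves 1.0 kcal/mol to the computed -17.3 kcal/mol, outside the class's margin of 0.7 kcal/mol; the nearer estimate is the one by the count of molecules.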